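In `c1ccc([C@H:1]([CH:6]=[CH2:9])[O:4][C:5]#[N:7])cc1>>c1ccc(/[CH:1]=[CH:6]/[CH2:9][N:7]=[C:5]=[O:4])cc1`, one bond has to be made, N7-C9, and one has to be broken, O4-C1. The remaining changes are changes of bond order in the chain that links these two sites.

The reactant can be read outward from C1. This carbon carries a phenyl ring, one hydrogen, the vinyl group made up of C6 and C9, and the oxygen O4. O4 is joined in turn to C5, the carbon of a cyano group whose nitrogen is N7. The atoms C9, C6, C1, O4, C5 and N7 therefore make an open chain, with N7 and C9 at its two ends and O4-C1 as its middle bond. Each of the other four bonds of that chain changes its drawn order: C5-O4 rises to a double bond, C1-C6 rises to a double bond, N7-C5 drops from a triple to a double bond, and C6-C9 drops to a single bond.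

The product is the isocyanate, in which C5 stands between N7 and O4. The oxygen starts as the link between the allyl unit and the cyano group and ends as a terminal atom. C9, a terminal alkene carbon in the reactant, is a methylene group bound to nitrogen in the product. C1 is a stereocentre in the reactant and an alkene carbon in the product, and the C1-C6 double bond is drawn trans. At the saddle point the reacting atoms form a ring of six atoms: C1, C6, C9, N7, C5 and O4.

What the structures leave open is the height of the barrier, and that height comes from the calculation alone.

Each number in a solvent rests on single points at the gas-phase geometries, in electronic energy at B3LYP-D3(BJ)/def2-SVP, and is set against the gas phase; the barrier is counted from the minimum at the reactant end of the path; up to 0.5 kcal/mol counts as about the same. The calculation gives this step a barrier of 9.2 kcal/mol in the gas phase. In acetonitrile the conductor-like model lowers the barrier by 3.4 kcal/mol and SMD lowers it by 4.1 kcal/mol. In toluene the conductor-like model lowers the barrier by 1.8 kcal/mol and SMD lowers it by 2.3 kcal/mol. In the conductor-like model the barrier comes out 1.6 kcal/mol lower in acetonitrile than in toluene. By charge is meant the IAO charge. As drawn, the labelled atoms are C1, C6 and C9 of the allyl unit and O4, C5 and N7 of the cyanate group, and at them N7-C9 forms, O4-C1 breaks, C5-O4 and C1-C6 rise to double bonds, N7-C5 drops from a triple to a double bond and C6-C9 drops to a single bond. At the transition state the labelled atoms bear about as much charge, signs aside, as at the reactant end of the path. Of every 100 steps computed alike whose labelled atoms bear about as much charge, signs aside, at the transition state, acetonitrile in the conductor-like model lowers the barrier in 55, leaves it about the same in 33 and raises it in 12: this step is one of the 55 with the lower barrier; in SMD acetonitrile lowers this step's barrier.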